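`[Cl:2][CH2:6][C:7]([N:4]1[CH2:5]c2c(n(nc2NC(c2ccccc2)=O)C(C)=O)[CH2:1]1)=[O:3]` The walk starts at the acetyl group on a nitrogen of the pyrazole ring and passes the benzamide group on the ring carbon beside the other nitrogen. It then reaches the fused five-membered ring, where the methylene carbons C1 and C5 both bond to N4. On N4 sits a chloroacetyl group: the carbonyl carbon C7 carries O3 and C6, and C6 carries Cl2. The moving part is C7-N4, the bond joining this group to the ring. What happens here is a turn about the bond from carbon to nitrogen of a tertiary amide. The turn carries O3 and C6 past the ring carbons C1 and C5. Geometries and energies were obtained with OrbMol v2, a neural network potential.

The forecaster took the barrier to be mainly the price of losing the donation of the nitrogen lone pair into the carbonyl once that pair turned away from the carbonyl's pi system. The estimate began from an ordinary tertiary amide in the gas phase and was adjusted from there. The electron-withdrawing chloromethyl group on C7 was thought to make the carbonyl pull harder on the lone pair, and the five-membered ring, by tying back C1 and C5, was thought to ease crowding in the ground state and help donation, both nudging the barrier up. Against these, the electron-poor fused pyrazole with its acyl and acylamino groups was taken to weaken N4 as a donor and bring the barrier down a little. The forecaster judged that the two rotamers differed only remotely, with C1 nearer the acylated ring nitrogen and C5 nearer the benzamide-bearing carbon, and placed them level in energy. At the transition state N4 was pictured pyramidalizing, the chloromethyl group turning aside to limit clashes with the ring carbons, and the axis stretching toward a single bond between a carbonyl carbon and an amine nitrogen.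

The calculation follows the chloroacetyl group from one form to the other. C1 and C5 trade places: C1 is on the side of O3 in the starting form, C5 in the final form. The dihedral angle O3-C7-N4-C1 is about 5° in the starting form, 66° at the top of the barrier and about 180° in the final form. In the starting form the dihedral angle O3-C7-N4-C5 is about 180°, at the top of the barrier -61°, in the final form about -5°. At the top of the barrier C1 and C5 straddle the carbonyl plane and lean toward O3. C7-N4 goes from 1.35 Å through 1.43 Å at the top of the barrier to 1.35 Å. On the axis at the transition state the forecaster gave 1.45 Å, which is 0.02 Å too long. The sum of the three bond angles at N4 is 360° in the starting form, about 335° at the top of the barrier and 360° in the final form. Just one of the two paths over the top was calculated. C7-C6 reads 1.51 Å at the top of the barrier, against 1.52 Å in the starting form and 1.52 Å in the final form. C7-C6 turns as well on the way: the torsion angle N4-C7-C6-Cl2 is about 80° in the starting form, -62° at the top of the barrier and about -75° in the final form. Barriers start from the first minimum, in gas-phase electronic energy, if nothing else is said. The path holds a climb of 19.3 kcal/mol in electronic energy to the saddle point, and the same point gives 18.9 kcal/mol as the free energy of activation at 298 K (low modes after Grimme). The barrier belongs to a single initial conformer. The guess for the barrier in electronic energy, 17.5 kcal/mol, proved 1.8 kcal/mol too low. End minus start comes to 0.7 kcal/mol in electronic energy, and the two count as level. The free energy of the step at 298 K comes to 0.6 kcal/mol. The potential mimics ωB97M-V/def2-TZVPD.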